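Bonds to make and break in `Cl[C:6]#[N+:1][O-:7].C/[CH:5]=[N:9]/C>>C[C@@H:5]1[O:7][N:1]=[C:6](Cl)[N:9]1C`: C6-N9 and O7-C5 form, and none breaks. The step drawn here, read from left to right, is a 1,3-dipolar cycloaddition of a nitrile oxide to an imine. The nitrile oxide `[O-:7][N+:1]#[C:6]Cl` has chlorine on C6, a triple bond from C6 to N1, and O7 on N1, with the formal plus charge on N1 and the formal minus charge on O7. The imine `C/[CH:5]=[N:9]/C` has a methyl group and a hydrogen on C5, a double bond from C5 to N9, and a methyl group on N9. C6-N1 drops to a double bond and N9-C5 drops to a single bond. Both formal charges are gone in `C[C@@H:5]1[O:7][N:1]=[C:6](Cl)[N:9]1C`, a neutral ring of five atoms in the order C5, O7, N1, C6, N9. C5 there is a stereocentre, with methyl, hydrogen, O7 and N9 as its four substituents. Every barrier is taken from the separated molecules; every barrier here is an electronic energy at B3LYP-D3(BJ)/def2-SVP; no structure was relaxed in a solvent model: each such model acts on the gas-phase geometries as they are. In the gas phase this step's barrier is 2.9 kcal/mol; in a conductor-like polarizable continuum model of toluene it is 3.7 kcal/mol; the shift with the change of medium is +0.8 kcal/mol. Across the 73 steps counted in this class, the barrier shifts by a median of +1.1 kcal/mol, in eight of ten steps by +0.4 kcal/mol to +1.7 kcal/mol; this step belongs to those counted and lies within that span. For a further step that belongs to this class, the class's rule gives that step's barrier in the conductor-like model of toluene as the one in the gas phase plus 1.1 kcal/mol; the margin on that is 0.7 kcal/mol (so far does the span reach from its median); that margin is on the change of medium alone; at 0.7 kcal/mol the margin is over half of the median's 1.1 kcal/mol: the rule says which way the barrier shifts rather than how far. On the present step 2.9 kcal/mol plus 1.1 kcal/mol comes out at 4.0 kcal/mol, and the calculation in the conductor-like model of toluene has 3.7 kcal/mol, a distance of 0.3 kcal/mol, inside the margin; had nothing been added, 0.8 kcal/mol would lie between the two.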